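`C=CC[N:2]=[N+:7]=[N-:1].COB(OC)[C:4]#[CH:5]`

At the saddle point the reacting atoms close a ring of five atoms: N2, N7 and N1 from the azide, C4 and C5 from the alkyne. The azide is `C=CC[N:2]=[N+:7]=[N-:1]`, with its allyl group on N2. The alkyne is `COB(OC)[C:4]#[CH:5]`, where C4 carries the boron with its two methoxy groups and C5 carries a hydrogen. Reading across to `C=CC[n:2]1[n:7][n:1][c:4](B(OC)OC)[cH:5]1`, two bonds form. N2-C5 forms between the nitrogen that holds the allyl group and the unsubstituted alkyne carbon. N1-C4 forms between the outer nitrogen and the carbon that holds boron. The allyl group and the boron group are left untouched, and they end up on ring atoms that are not neighbours.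

As somebody who wants to make this triazole, I have plain questions. How high is the climb from the two partners, once they lie side by side, to the point where the ring closes? How much does that number depend on the level that was asked? What does the product give back?

A word on bookkeeping comes before any number: energies are given in electronic energy at B3LYP-D3(BJ)/def2-SVP in the gas phase, unless something else is named, and a barrier is counted from the complex of the two partners. The saddle point and the minima on both sides of it were optimised at B3LYP-D3(BJ)/def2-SVP, and every other level is a single point on those structures.

For the geometry's own level the answer is a barrier in electronic energy above the complex of the two partners at B3LYP-D3(BJ)/def2-SVP in the gas phase that comes to 16.9 kcal/mol. The way to the triazole ends with a reaction energy in electronic energy between the minima at the two ends of the path at B3LYP-D3(BJ)/def2-SVP in the gas phase that comes to -66.5 kcal/mol.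

Next I look at ωB97M-V/def2-TZVP. On the same structures it returns a barrier in electronic energy above the complex of the two partners at ωB97M-V/def2-TZVP//B3LYP-D3(BJ)/def2-SVP in the gas phase that comes to 21.1 kcal/mol. In the comparison, set against B3LYP-D3(BJ)/def2-SVP, ωB97M-V/def2-TZVP//B3LYP-D3(BJ)/def2-SVP raises the barrier, counted from the complex of the two partners, by 4.2 kcal/mol, both in electronic energy in the gas phase. The product side comes with a reaction energy in electronic energy between the minima at the two ends of the path at ωB97M-V/def2-TZVP//B3LYP-D3(BJ)/def2-SVP in the gas phase that comes to -68.2 kcal/mol.

Then comes ωB97X-D/6-311+G(d,p). Here the computed result is a barrier in electronic energy above the complex of the two partners at ωB97X-D/6-311+G(d,p)//B3LYP-D3(BJ)/def2-SVP in the gas phase that comes to 21.0 kcal/mol, and the triazole comes with a reaction energy in electronic energy between the minima at the two ends of the path at ωB97X-D/6-311+G(d,p)//B3LYP-D3(BJ)/def2-SVP in the gas phase that comes to -69.6 kcal/mol. For the barrier, set against B3LYP-D3(BJ)/def2-SVP, ωB97X-D/6-311+G(d,p)//B3LYP-D3(BJ)/def2-SVP raises the barrier, counted from the complex of the two partners, by 4.1 kcal/mol, both in electronic energy in the gas phase.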